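`C=[C:6]([O:1][C:3](N)=O)[O:2]N`

C3-O2 has to be made, and C3-O1 and C6-O2 have to be broken, in `C=[C:6]([O:1][C:3](N)=O)[O:2]N>>N[O:2][C:3](N)=O.C=[C:6]=[O:1]`. What changes in this step is this: a carbon-oxygen bond forms, two carbon-oxygen bonds break and a carbon-oxygen single bond becomes a double bond; the class of this step holds steps that start from one molecule, taken from two public data sets and computed anew, that share one pattern of such changes with it. Membership goes by the changing bonds and by which of them share an atom, not by what else the molecule bears; the largest member has 10 non-hydrogen atoms. The reactant is one open-chain molecule. C6 carries a methylene end through a carbon-carbon double bond, and beside it two oxygen atoms by single bonds, O1 and O2. O2 bears an amino group through an oxygen-nitrogen single bond. O1 bridges C6 and C3. C3 is a carbonyl carbon: it bears a doubly bonded oxygen and an amino group, and O1 is its third neighbour. C3 and O2 are joined in the reactant only through the chain C3, O1, C6, O2, with O1 and C6 lying between them. At the saddle point these four reacting atoms form a ring of four atoms. One molecule gives two. The new bond in `N[O:2][C:3](N)=O` is C3-O2: C3 now bears O2 in place of O1. In the ketene `C=[C:6]=[O:1]`, C6-O1 rises to a double bond, and C6 now bears O1 as its one oxygen, beside its double bond to the methylene end. Measured from the minimum at the reactant end of the path, the two barriers share one level, B3LYP-D3(BJ)/def2-SVP in the gas phase, which also gave geometries and harmonic frequencies; in this class one molecule passes through the saddle point. To the electronic barrier is added the change in zero-point energy, the energy that a molecule's vibrations keep even at absolute zero. This step's barrier is 42.6 kcal/mol in electronic energy and 41.1 kcal/mol with zero-point energy: a correction of -1.5 kcal/mol. Among 110 steps of this class the correction runs from -3.4 kcal/mol to -1.6 kcal/mol in four cases of five, with -2.7 kcal/mol as its median; the step told here lies over that range. With 2.7 kcal/mol taken off, the electronic barrier met the barrier with zero-point energy within 1.1 kcal/mol in at least four of five counted steps; the same serves for a further step of the class. Applied here the rule yields 39.9 kcal/mol, the calculation 41.1 kcal/mol; that leaves 1.2 kcal/mol, which is outside the margin.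

How often such an estimate holds was counted on some computed cases of the class; for further cases it may hold less often.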